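`C[CH2:8][O:6][C:9]1([NH2:1])NO1`

Three bonds have to break here and one has to form. C8-H8 breaks, N1-H1 breaks and C9-O6 breaks, while H1-H8 forms. The starting material is `C[CH2:8][O:6][C:9]1([NH2:1])NO1`: an ethoxy group and an amino group on the same carbon, C9, which is also a member of a three-membered ring with a nitrogen and an oxygen. The ether oxygen O6 links C9 to C8, and C8 carries H8. The amino nitrogen N1 carries H1.

Follow the atoms through. When O6 leaves C9 and H8 leaves C8, the bond C8-O6 rises to a double bond, and that fragment is acetaldehyde, `C[CH:8]=[O:6]`. When H1 leaves N1, the bond C9-N1 rises to a double bond, and what stays is the imine `[H]/[N:1]=[C:9]1\NO1`, with the small ring still in place. The two hydrogens H1 and H8 pair up as `[H][H]`. One molecule becomes three in a single step, written out as `C[CH2:8][O:6][C:9]1([NH2:1])NO1>>[H]/[N:1]=[C:9]1\NO1.C[CH:8]=[O:6].[H][H]`.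

At the saddle point the reacting atoms form a ring of six atoms: H1, N1, C9, O6, C8 and H8. The saddle point and the minima on both sides were optimised at B3LYP-D3(BJ)/def2-SVP, and the other levels are single points on those structures.

For someone who only wants to know what a quoted barrier is worth, two questions are open. How high is the climb to this saddle point? And how much does the answer move when the level is changed?

A word on conventions comes before any energy: unless something else is named, an energy here is an electronic energy at B3LYP-D3(BJ)/def2-SVP in the gas phase, and a barrier is counted from the minimum at the reactant end of the path.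

The shifts come before the barriers themselves. As for the dispersion correction, at B3LYP-D3(BJ)/def2-SVP, in electronic energy, the D3(BJ) dispersion term lowers the barrier, counted from the minimum at the reactant end of the path, by 1.6 kcal/mol. Going on to the next level in the series, set against B3LYP-D3(BJ)/def2-SVP, M06-2X/def2-TZVP//B3LYP-D3(BJ)/def2-SVP raises the barrier, counted from the minimum at the reactant end of the path, by 10.1 kcal/mol, both in electronic energy in the gas phase. For the remaining level, set against B3LYP-D3(BJ)/def2-SVP, ωB97M-V/def2-TZVP//B3LYP-D3(BJ)/def2-SVP raises the barrier, counted from the minimum at the reactant end of the path, by 8.0 kcal/mol, both in electronic energy in the gas phase.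

Now the barriers, in the same order of levels: with the saddle point and the minima on both sides kept as optimised at B3LYP-D3(BJ)/def2-SVP, the barrier in electronic energy above the minimum at the reactant end of the path in the gas phase comes to 76.8 kcal/mol at B3LYP-D3(BJ)/def2-SVP, 78.4 kcal/mol at B3LYP/def2-SVP, 86.9 kcal/mol at M06-2X/def2-TZVP and 84.9 kcal/mol at ωB97M-V/def2-TZVP.

What about the energy of the three products against the starting material? At the geometry's own level the calculation gives a 43.5 kcal/mol reaction energy in electronic energy between the minima at the two ends of the path at B3LYP-D3(BJ)/def2-SVP in the gas phase. Leaving the dispersion term out, one finds a 42.5 kcal/mol reaction energy in electronic energy between the minima at the two ends of the path at B3LYP/def2-SVP//B3LYP-D3(BJ)/def2-SVP in the gas phase. Next in the series comes a 46.8 kcal/mol reaction energy in electronic energy between the minima at the two ends of the path at M06-2X/def2-TZVP//B3LYP-D3(BJ)/def2-SVP in the gas phase. The series closes with a 45.0 kcal/mol reaction energy in electronic energy between the minima at the two ends of the path at ωB97M-V/def2-TZVP//B3LYP-D3(BJ)/def2-SVP in the gas phase.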